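`COC/[N:8]=[C:2](\C)[O:5][C:6](C)=O>>COC[N:8]([C:2](C)=[O:5])[C:6](C)=O`

`COC(OC)/[N:8]=[C:2](\C)[O:5][C:6](C)=O>>COC(OC)[N:8]([C:2](C)=[O:5])[C:6](C)=O`

As drawn, from left to right, either reaction is a Mumm rearrangement.

The single change between the two structures lies on N8: the methoxymethyl member has a methoxymethyl group there and the dimethoxymethyl member a dimethoxymethyl group, whose carbon bears two methoxy groups where the other bears one. That carbon is bonded directly to N8, an atom that gains a bond in the reaction; the methoxy oxygens stand one atom further off. No bond of the varied group forms or breaks as drawn. The rest of the two reactants is the same. N8 is joined by a double bond to C2, C2 carries a methyl group and O5, and O5 is bonded to C6, the carbonyl carbon of an acetyl group. In both reactions the N8-C6 bond forms and the O5-C6 bond breaks, so the acetyl group passes from O5 to N8. C2-O5 rises to a double bond and C2-N8 drops to a single bond, which makes C2 a carbonyl carbon. The methyl groups on C2 and C6 stay in place. Each product is an imide: N8 carries two acetyl groups, one built on C2 and one on C6, and keeps its methoxymethyl or dimethoxymethyl group.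

Each structure is the one optimised in the gas phase, with the solvent model added by a single-point calculation; the kind of energy and the level stay the same throughout: electronic energy, at B3LYP-D3(BJ)/def2-SVP; a gap is called only where it is larger than 1.0 kcal/mol; both members' barriers are counted from the reactant at its lowest located minimum. For the methoxymethyl member the barrier in the gas phase is 16.4 kcal/mol, for the dimethoxymethyl member it is 15.7 kcal/mol; at 0.7 kcal/mol apart the two are too close to call. The barriers in a conductor-like polarizable continuum model of acetonitrile are 16.1 kcal/mol for the methoxymethyl member and 14.9 kcal/mol for the dimethoxymethyl member, a gap of 1.2 kcal/mol with the dimethoxymethyl member as the lower. Going from the gas phase to the conductor-like model of acetonitrile, the barrier of the methoxymethyl member moves by -0.3 kcal/mol, that of the dimethoxymethyl member by -0.8 kcal/mol; with its sign, as the dimethoxymethyl member's barrier less the methoxymethyl member's, the gap reads -0.7 kcal/mol and then -1.2 kcal/mol: a move of 0.5 kcal/mol. Across 141 counted pairs of 117 reactions in this class, by size, the median move is 0.7 kcal/mol for a barrier and 0.5 kcal/mol for a gap, and eight gaps of ten move by 1.1 kcal/mol or less; of the 74 pairs whose gap is called in the gas phase, the order in the conductor-like model of acetonitrile is the same in 55, the reverse in none and too close to call in 19; the count takes in this pair too. Where a further pair of the class comes in, take the gap in the gas phase as the estimate of the gap in the conductor-like model of acetonitrile, usually to within 1.1 kcal/mol; against a gap's 0.5 kcal/mol, a barrier's own median move is 0.7 kcal/mol: more, but not twice as much; what is counted is what the change of medium does to a pair's gap, not the error of the continuum model. The gap of this pair moves by 0.5 kcal/mol, which lies within the 1.1 kcal/mol that covers eight cases of ten; the order of the two is too close to call in the gas phase and called in the conductor-like model of acetonitrile, with the dimethoxymethyl member the lower.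

How often such an estimate holds was counted on some computed cases of the class; for further cases it may hold less often.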